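`COC(=O)[C:2]#[N+:8][N-:1]C.C/[CH:5]=[CH:3]\C=O`

The question is how high the barrier of the step below stands, and which number that word names.

In the first reactant, C2 carries the ester group and N1 carries a methyl group, with N8 between them. In the second reactant, C3 carries the aldehyde group and C5 carries a methyl group, and C5 and C3 share a double bond with cis geometry. The step as drawn is `COC(=O)[C:2]#[N+:8][N-:1]C.C/[CH:5]=[CH:3]\C=O>>COC(=O)[C:2]1=[N:8][N:1](C)[C@H:3](C=O)[C@@H:5]1C`. Two bonds form, C2-C5 and N1-C3, and these close a five-membered ring. C5-C3 drops to a single bond, and C2-N8 is drawn double in the product.

The step drawn here, read from left to right, is a 1,3-dipolar cycloaddition of a nitrile imine to an alkene.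

From the structures one would expect a mixed electronic match, with both partners electron-poor. The forecaster reasoned that the ester group would lower the frontier orbitals of one partner and that the aldehyde group would lower those of the other. It thought the cis alkene and its methyl group on C5 would add a cost to the approach. It judged the dipole to be moderately stabilised, so it expected no especially low barrier. For the overall energy, the forecaster reasoned that two pi bonds would give way to two sigma bonds in a new ring. It expected a strongly exothermic step, with the ester conjugation kept beside the new carbon-nitrogen double bond as a further help.

What follows is electronic energy at ωB97M-V/def2-TZVP on geometries from B3LYP-D3(BJ)/def2-SVP in the gas phase, with each barrier counted from the separated molecules, wherever nothing else is named. The step has to cross a barrier that comes to 3.7 kcal/mol above the separated molecules, in electronic energy at ωB97M-V/def2-TZVP//B3LYP-D3(BJ)/def2-SVP in the gas phase. The blind forecast of 13.0 kcal/mol for the barrier in electronic energy above the separated molecules at ωB97M-V/def2-TZVP//B3LYP-D3(BJ)/def2-SVP in the gas phase proved 9.3 kcal/mol too high.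

Zero-point energy is the energy of vibration that every molecule keeps even in its lowest state. Adding that term leaves a barrier that comes to 4.7 kcal/mol above the separated molecules, in electronic energy with zero-point energy at ωB97M-V/def2-TZVP//B3LYP-D3(BJ)/def2-SVP in the gas phase. Enthalpy comes next, with a barrier that comes to 4.2 kcal/mol above the separated molecules, in enthalpy at ωB97M-V/def2-TZVP//B3LYP-D3(BJ)/def2-SVP in the gas phase. Free energy is the next kind, and the step then faces a barrier that comes to 17.9 kcal/mol above the separated molecules, in free energy (harmonic, 1 atm) at ωB97M-V/def2-TZVP//B3LYP-D3(BJ)/def2-SVP in the gas phase. The barrier, counted from the separated molecules, rises by 14.2 kcal/mol when free energy (harmonic, 1 atm) takes the place of electronic energy at B3LYP-D3(BJ)/def2-SVP in the gas phase. Changing the treatment of the low modes gives a barrier that comes to 18.3 kcal/mol above the separated molecules, in free energy (low modes after Grimme, 1 atm) at ωB97M-V/def2-TZVP//B3LYP-D3(BJ)/def2-SVP in the gas phase. Passing to the other standard state, the harmonic treatment stands at a barrier that comes to 16.0 kcal/mol above the separated molecules, in free energy (harmonic, 1 M) at ωB97M-V/def2-TZVP//B3LYP-D3(BJ)/def2-SVP in the gas phase. On that standard state the treatment of the low modes stands at a barrier that comes to 16.4 kcal/mol above the separated molecules, in free energy (low modes after Grimme, 1 M) at ωB97M-V/def2-TZVP//B3LYP-D3(BJ)/def2-SVP in the gas phase.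

So far every count has begun at the separated molecules. The two partners also form a complex at the reactant end of the path, and that minimum is a second starting point. Counted from it, the step has a barrier that comes to 9.8 kcal/mol above the complex of the two partners, in electronic energy at ωB97M-V/def2-TZVP//B3LYP-D3(BJ)/def2-SVP in the gas phase. The same zero in free energy yields a barrier that comes to 11.4 kcal/mol above the complex of the two partners, in free energy (low modes after Grimme, 1 M) at ωB97M-V/def2-TZVP//B3LYP-D3(BJ)/def2-SVP in the gas phase. Counted from the complex of the two partners the barrier in electronic energy at B3LYP-D3(BJ)/def2-SVP in the gas phase is 7.5 kcal/mol higher than counted from the separated molecules. The depth of the complex is no sharp number here: in a double-zeta basis close partners borrow each other's basis functions, and that lowers both the complex and the transition state by a few kcal/mol against the separated molecules.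

As to where the step leads, the blind forecast of -44.0 kcal/mol for the reaction energy in electronic energy between the separate, relaxed molecules of the two sides at ωB97M-V/def2-TZVP//B3LYP-D3(BJ)/def2-SVP in the gas phase proved 25.5 kcal/mol too high. The step has a reaction energy of -69.5 kcal/mol between the separate, relaxed molecules of the two sides, in electronic energy at ωB97M-V/def2-TZVP//B3LYP-D3(BJ)/def2-SVP in the gas phase. The path carries a reaction energy of -62.2 kcal/mol between the minima at the two ends of the path, in electronic energy at ωB97M-V/def2-TZVP//B3LYP-D3(BJ)/def2-SVP in the gas phase. The same two minima show a reaction energy of -54.4 kcal/mol between the minima at the two ends of the path, in electronic energy at B3LYP-D3(BJ)/def2-SVP in the gas phase.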